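`COC(OC)[N+:9](=[CH2:5])[CH-:10]/[CH:4]=[C:2](/C)[CH3:8]`

A: One bond forms and one breaks in this step, H8-C5 and H8-C8: `COC(OC)[N+:9](=[CH2:5])[CH-:10]/[CH:4]=[C:2](/C)[CH3:8]>>COC(OC)[N:9]([CH3:5])/[CH:10]=[CH:4]\[C:2](C)=[CH2:8]`.

B: Walk me along the atoms. Where does H8 start, and where does it land?

A: It starts on C8, a methyl carbon attached to C2, and it lands on C5, the methylene carbon on N9. The path of atoms from C8 to C5 runs through C2, C4, C10 and N9, six heavy atoms in all. In the reactant N9 carries the formal plus charge and C10 the formal minus charge; the product carries neither.

B: What happens to the bonds in between?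

A: C8-C2 rises to a double bond and C4-C10 rises to a double bond. C2-C4 drops to a single bond, and N9-C5 drops to a single bond. C5 ends as a methyl group on N9. The second methyl group on C2 and the carbon with two methoxy groups on N9 stay as drawn.

B: Give it a name.

A: The step drawn here, read from left to right, is a [1,6] shift of hydrogen from a methyl group, cis to the dipole on the far carbon of the vinyl group, to the methylene end of a vinyl azomethine ylide, giving an N-methyl-1-aminodiene.

B: Then the questions are these. How high is the saddle point of that shift? From which minimum is the height counted? And how far does the number move when the structures stay and the level of theory changes?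

A: We need a convention for the count. Unless something else is named, barriers are counted from the reactant at its lowest located minimum and given in electronic energy, in the gas phase, at ωB97M-V/def2-TZVP//B3LYP-D3(BJ)/def2-SVP. The shift of H8 then faces a barrier of 8.3 kcal/mol in electronic energy above the reactant at its lowest located minimum at ωB97M-V/def2-TZVP//B3LYP-D3(BJ)/def2-SVP in the gas phase.

B: And counted from the minimum at the reactant end of the path?

A: The same saddle point stands at a barrier of 5.4 kcal/mol in electronic energy above the minimum at the reactant end of the path at ωB97M-V/def2-TZVP//B3LYP-D3(BJ)/def2-SVP in the gas phase.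

B: One saddle point, two numbers, each with its own zero. Now keep the geometries and change the level.

A: One set of structures, the saddle point and the minima on both sides as optimised at B3LYP-D3(BJ)/def2-SVP, gives a barrier in electronic energy above the reactant at its lowest located minimum in the gas phase of 6.3 kcal/mol at B3LYP-D3(BJ)/def2-SVP, 6.3 kcal/mol at B3LYP-D3(BJ)/6-31G(d), 9.4 kcal/mol at M06-2X/def2-TZVP, 7.6 kcal/mol at ωB97X-D/def2-TZVP and 8.3 kcal/mol at ωB97M-V/def2-TZVP.

B: Take the geometry's own level as the reference. What does the smaller change of basis do?

A: Going from B3LYP-D3(BJ)/def2-SVP to B3LYP-D3(BJ)/6-31G(d)//B3LYP-D3(BJ)/def2-SVP, in electronic energy in the gas phase, moves the barrier, counted from the reactant at its lowest located minimum, by 0.0 kcal/mol: the two values count as about the same.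

B: And the next functional?

A: Going from B3LYP-D3(BJ)/def2-SVP to M06-2X/def2-TZVP//B3LYP-D3(BJ)/def2-SVP, in electronic energy in the gas phase, raises the barrier, counted from the reactant at its lowest located minimum, by 3.1 kcal/mol.

B: The one after that?

A: Going from B3LYP-D3(BJ)/def2-SVP to ωB97X-D/def2-TZVP//B3LYP-D3(BJ)/def2-SVP, in electronic energy in the gas phase, raises the barrier, counted from the reactant at its lowest located minimum, by 1.3 kcal/mol.

B: Where does the step lead, once the former H8 sits on C5?

A: The path shows a reaction energy of -26.4 kcal/mol in electronic energy between the minima at the two ends of the path at B3LYP-D3(BJ)/def2-SVP in the gas phase. The step has a reaction energy of -31.6 kcal/mol in electronic energy between the minima at the two ends of the path at ωB97M-V/def2-TZVP//B3LYP-D3(BJ)/def2-SVP in the gas phase.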